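Exam question: in the step `CO[C:2]1=[N:1][C@H:5](O[Si](C)(C)C)[CH2:6]1>>CO[C:2](/[N:1]=[CH:5]/O[Si](C)(C)C)=[CH2:6]`, which bonds change, and how high is the barrier?

Answer: C2 carries the methoxy group and is doubly bonded to N1. C5, the other neighbour of N1, carries one hydrogen and the trimethylsilyloxy group, and it is a stereocentre as drawn. C6 is a methylene group that links C2 to C5. The reactant therefore contains a four-membered ring of three carbons and one nitrogen, with one double bond in that ring.

The product has no ring. It is an open chain in which C6, C2, N1 and C5 stand in a row. C6 is now a terminal methylene group doubly bonded to C2, which still bears the methoxy group. N1 links C2 to C5, and C5 is doubly bonded to N1 and keeps its hydrogen and its trimethylsilyloxy group. C5 now has three neighbours, and the stereocentre of the drawing is gone.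

Reactant and product hold the same atoms, so the step is an isomerisation, and the methoxy and trimethylsilyloxy groups pass through it unchanged. Setting the two drawings side by side gives the bond changes. C6-C5 breaks, which is the one bond lost, and C6 and C5 end up at the two ends of the chain. The three other ring bonds stay in place and change their order: C6-C2 rises to a double bond, N1-C5 rises to a double bond, and C2-N1 drops to a single bond. Two electron pairs are redrawn in this bookkeeping: the pair of C6-C5 goes to C6-C2, and the second pair of C2-N1 goes to N1-C5.

No structure was relaxed in a solvent: each number there rests on single points at the gas-phase geometries and is set against the gas phase; energies are electronic, at B3LYP-D3(BJ)/def2-SVP, the barrier counted from the minimum at the reactant end of the path; 0.5 kcal/mol or less counts as about the same.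

For this ring opening the calculation finds a barrier of 23.2 kcal/mol in the gas phase.

Acetonitrile raises the barrier by 0.3 kcal/mol in the conductor-like model and raises it by 1.1 kcal/mol in SMD: the first counts as about the same as in the gas phase.

Toluene raises the barrier by 0.2 kcal/mol in the conductor-like model and raises it by 1.0 kcal/mol in SMD: the first counts as about the same as in the gas phase.

Between the two solvents in the conductor-like model the barrier differs by 0.1 kcal/mol, which counts as about the same.

The charges are IAO charges.

The labelled atoms are N1, C2, C5 and C6, the ring atoms of the reactant as drawn; at them C6-C5 breaks, C6-C2 and N1-C5 rise to double bonds, and C2-N1 drops to a single bond.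

Signs aside, the labelled atoms bear 0.16 e more charge at the transition state than at the reactant end of the path.

Of every 100 steps computed alike whose labelled atoms bear over 0.10 e more charge, signs aside, at the transition state, acetonitrile in the conductor-like model lowers the barrier in 64, leaves it about the same in 21 and raises it in 15: this step is one of the 21 with about the same barrier; in SMD acetonitrile raises this step's barrier.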